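Each end of `[CH:3]#[N+:2][NH-:4]` carries one hydrogen and nothing else: C3 at one end, N4 at the other, with N2 between them and no substituent on it. In `c1ccc([C:5]#[CH:7])nc1` a pyridine ring sits on C5, joined through the ring carbon next to the ring nitrogen, and C7 at the other end of the triple bond carries one hydrogen. The product drawn is `c1ccc(-[c:5]2[nH:4][n:2][cH:3][cH:7]2)nc1`.

The step drawn here, read from left to right, is a 1,3-dipolar cycloaddition of a nitrile imine to an alkyne.

As drawn, the molecule on the left with no ring is a chain of three atoms, C3, N2 and N4, with a triple bond between C3 and N2 and a single bond between N2 and N4. N2 bears the formal positive charge and N4 the formal negative charge, so the molecule as a whole is neutral. The alkyne has its triple bond between C5 and C7. Two bonds form. C3-C7 joins the carbon end of the chain to the hydrogen-bearing end of the alkyne, and N4-C5 joins the nitrogen end of the chain to the alkyne carbon that holds the pyridine ring. C3-N2 and C7-C5, triple bonds on the left, stand as ring bonds on the right. The new ring runs from C5 through N4, N2, C3 and C7 and back to C5, and it is joined to the pyridine ring through C5. In it N4, C3 and C7 each bear one hydrogen, C5 bears the pyridine ring, and N2 bears no hydrogen. The formal charges of the left side are gone.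

Geometries from B3LYP-D3(BJ)/def2-SVP; on them electronic energies in the gas phase, barriers from the separated molecules. The barrier of this step: 8.1 kcal/mol at M06-2X/def2-TZVP; 7.1 kcal/mol at ωB97M-V/def2-TZVP; the move, -1.0 kcal/mol. That move has a median of -1.5 kcal/mol in its class (103 steps computed alike) and runs from -2.1 kcal/mol to -1.1 kcal/mol in eight of ten: this step lies over the upper end of that span. In eight of ten or more of these steps the class's median, added to the barrier at M06-2X/def2-TZVP, gave the barrier at ωB97M-V/def2-TZVP to within 0.6 kcal/mol: on a next step of the class computed alike allow for that much. On this step itself 8.1 kcal/mol with the median added gives 6.6 kcal/mol, 0.5 kcal/mol from the 7.1 kcal/mol at ωB97M-V/def2-TZVP: within that allowance; that allowance is the span's longer side: a step can lie beyond the nearer end of the span and within the allowance; without the median added the miss is 1.0 kcal/mol; this step is itself among the 103 steps counted.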